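We begin at the board with one molecule, `COC(=O)[CH2:1][C:8]1([N+:3](=[O:9])[O-:4])CCC1`. The molecule has a four-membered carbon ring. C8, a ring carbon, bears the nitro group through N3 and also the side carbon C1, which leads on to the ester group. As drawn, N3 carries a positive charge, O4 a negative one, and O9 is double bonded to N3. From this one structure we can draw two paths, and on each of them C8-N3 breaks while O4 takes up a hydrogen. Each path sends off `[O:9]=[N:3][OH:4]`, with O4 now carrying that hydrogen. What differs is which hydrogen O4 takes.

Path 1 is drawn as `COC(=O)[CH2:1][C:8]1([N+:3](=[O:9])[O-:4])CCC1>>COC(=O)[CH:1]=[C:8]1CCC1.[N:3](=[O:9])[OH:4]`. Read along the atoms: O4 is bonded to N3, N3 to C8, C8 to C1, and C1 to H1. H1-O4 forms and H1-C1 breaks. C1-C8 rises to a double bond. The path ends at `COC(=O)C=C1CCC1`, with the new double bond outside the ring.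

Path 2 is drawn as `COC(=O)C[C:8]1([N+:3](=[O:9])[O-:4])CC[CH2:2]1>>COC(=O)C[C:8]1=[CH:2]CC1.[N:3](=[O:9])[OH:4]`. Here the hydrogen H2 sits on C2, a ring carbon bonded to C8, and the side chain stays out of the change. H2-O4 forms and H2-C2 breaks. C2-C8 rises to a double bond. This path ends at `COC(=O)CC1=CCC1`, with the new double bond inside the ring.

The board now holds three questions for us. How far has each changing bond come at each saddle point? How high is each barrier? And which feature of the saddle points goes with the barriers?

We need a yardstick for progress, and bond orders are Wiberg bond orders in the IAO basis, at B3LYP-D3(BJ)/def2-SVP. We take path 1 now, where the optimised saddle point has 1.23 Å for H1-O4 and 1.40 Å for H1-C1 and 2.15 Å for C8-N3 at the transition state of path 1. Its shape is s-cis: the non-reacting carbonyl group on C1 has its oxygen on the same side of its bond to C1 as the forming double bond C1-C8. Bond by bond, H1-O4 has made 56% of its change in bond order, H1-C1 has made 61% of its change in bond order, and C8-N3 has made 68% of its change in bond order.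

We cross to path 2, where the saddle point shows 1.28 Å for H2-O4 and 1.35 Å for H2-C2 and 2.28 Å for C8-N3 at the transition state of path 2. Going through the same bonds, H2-O4 has made 56% of its change in bond order, H2-C2 has made 56% of its change in bond order, and C8-N3 has made 77% of its change in bond order. How do the bonds of this path stand against one another? At the transition state of path 2, H2-O4 and H2-C2 are about equally far along, and C8-N3 is further along than H2-C2 at the transition state of path 2. And where do the saddle points lie along their paths? The transition state is late in both paths.

We turn to the energies. What follows is electronic energy at ωB97M-V/def2-TZVP on geometries from B3LYP-D3(BJ)/def2-SVP in the gas phase, with each barrier counted from the reactant at its lowest located minimum, wherever nothing else is named. Setting the two saddle points side by side in the calculation, from path 2 to path 1 the barrier in electronic energy above the reactant at its lowest located minimum at ωB97M-V/def2-TZVP//B3LYP-D3(BJ)/def2-SVP in the gas phase goes down by 6.9 kcal/mol, from 50.5 kcal/mol to 43.6 kcal/mol. With both barriers on the board, path 1 is favoured over path 2, of the paths computed. A second pair of barriers stands beside these: the barrier in electronic energy above the reactant at its lowest located minimum at B3LYP-D3(BJ)/def2-SVP in the gas phase on path 2, 47.9 kcal/mol, is higher than that on path 1, 40.6 kcal/mol. And what of the two product sides? The reaction energy in electronic energy between the separate, relaxed molecules of the two sides at ωB97M-V/def2-TZVP//B3LYP-D3(BJ)/def2-SVP in the gas phase on path 1, 21.1 kcal/mol, is lower than that on path 2, 26.7 kcal/mol.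

That leaves the bond that both paths break, and we compare it across the two saddle points. C8-N3 at the transition state of path 2, 2.28 Å, is longer than that bond at the transition state of path 1, 2.15 Å, and the share of its change in bond order that C8-N3 has made at the transition state of path 1, 68%, is smaller than that at the transition state of path 2, 77%. Does the barrier go along with the C8-N3 distance at the transition state?

In this pair the lower barrier in electronic energy above the reactant at its lowest located minimum at ωB97M-V/def2-TZVP//B3LYP-D3(BJ)/def2-SVP in the gas phase goes with the shorter C8-N3 distance at the transition state.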